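For the step `O=C(C[CH3:8])[CH:9]=[O:7]>>O=C1C[CH2:8][CH:9]1[OH:7]`, which bonds change between which atoms, how far and in which direction is its barrier corrected, and what margin belongs to a further step of its class? The bonds change in a ring of four atoms at the saddle point: C8, H8, O7 and C9. In this step, as in every member of its class, a carbon-carbon bond forms, a hydrogen-oxygen bond forms, a carbon-hydrogen bond breaks and a carbon-oxygen double bond becomes a single bond; the members are steps that start from one molecule, all from two public data sets and recomputed here. The class takes in which changing bonds share an atom and leaves out all else in a structure; in size the members go up to 10 non-hydrogen atoms.

The reactant is an open-chain keto aldehyde with an unbranched chain of four carbons. C8 is the methyl carbon at one end of that chain and bears three hydrogens, H8 among them. Next to it stands a methylene carbon, then a ketone carbon, and then C9, the aldehyde carbon at the other end, which bears one hydrogen and the doubly bonded O7. Both structures are neutral as drawn. C8-H8 breaks, and H8 ends up on oxygen in the new O7-H8 bond. C8-C9 forms between the two ends of the chain, and C9-O7 drops to a single bond. The product is a cyclobutanone: the new C8-C9 bond closes a ring of four carbons, in which C8 is now a methylene carbon with two hydrogens and C9 bears one hydrogen and a hydroxyl group made of O7 and the former H8.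

Both barriers count from the minimum at the reactant end of the path, at B3LYP-D3(BJ)/def2-SVP, with geometries and harmonic frequencies of that level, as an ideal gas at 298.15 K and 1 atm; in this class one molecule passes through the saddle point. Three terms lead from the electronic barrier to the free energy of activation: zero-point energy, thermal enthalpy, and minus the temperature times the entropy, each as a change. The electronic barrier of this step, 92.2 kcal/mol, becomes 89.3 kcal/mol in free energy: the correction amounts to -2.9 kcal/mol. In the 96 steps counted for this class the median correction is -2.3 kcal/mol, four in five from -3.3 kcal/mol to -1.1 kcal/mol; this step's correction lies inside that range. An estimate for a further step of the class: its electronic barrier with 2.3 kcal/mol taken off, give or take 1.2 kcal/mol; at least four counted steps in five bear that out. Checked on this step itself: 89.9 kcal/mol from the rule, 89.3 kcal/mol from the calculation, a distance of 0.6 kcal/mol, inside the margin.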